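`C1CCC(/[CH:6]=[CH:1]\[CH2:5][O:3][C:4]#[N:7])C1>>C1CCC([C@@H:6]([N:7]=[C:4]=[O:3])[CH:1]=[CH2:5])C1`

`CC(C)O/[CH:6]=[CH:1]\[CH2:5][O:3][C:4]#[N:7]>>CC(C)O[C@@H:6]([CH:1]=[CH2:5])[N:7]=[C:4]=[O:3]`

One class holds both reactions shown: taken from left to right as drawn, either one is a [3,3]-sigmatropic rearrangement of an allylic cyanate or thiocyanate to an isocyanate or isothiocyanate.

Both reactions share one labelled set of six atoms: the carbons C5, C1 and C6 in a chain, and O3, C4 and N7 in the cyanate unit. On the left-hand side of the cyclopentyl member and of the isopropoxy member stands an allylic cyanate, with the oxygen O3 bonded to the methylene carbon C5. On the right-hand side stands an isocyanate, with the nitrogen N7 and a vinyl group made up of C1 and C5, both on C6. In both members N7-C6 forms and O3-C5 breaks. C1-C5 rises to a double bond and C1-C6 drops to a single bond. C4-O3 rises to a double bond, and N7-C4 drops from a triple to a double bond. The one group that is changed stands on C6: a cyclopentyl ring of five carbons, bonded through a ring carbon, in the cyclopentyl member, and an isopropoxy group, bonded through its oxygen, in the isopropoxy member. On the left-hand side this group sits on a carbon of the double bond that is lost; on the right-hand side it sits on the carbon that carries N7. It is therefore on an atom whose bonds change, on both sides.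

One definition serves both members: right-hand side less left-hand side, taken between the reactant and the product, each at its lowest located minimum; what is compared throughout is the electronic reaction energy at B3LYP-D3(BJ)/def2-SVP; the four numbers rest on the structures optimised in the gas phase; reaction energies are ranked with their signs, the more negative being the lower, and not ranked at 1.0 kcal/mol or less apart. Taken in the gas phase, the reaction energy is -30.2 kcal/mol in the cyclopentyl member's case and -25.0 kcal/mol in the isopropoxy member's; the two differ by 5.2 kcal/mol, with the cyclopentyl member the lower. In a conductor-like polarizable continuum model of toluene the cyclopentyl member shows a reaction energy of -28.6 kcal/mol, the isopropoxy member one of -23.2 kcal/mol; the cyclopentyl member's reaction energy is the lower of the two, by 5.4 kcal/mol. The isopropoxy member's reaction energy less the cyclopentyl member's equals the energy of an exchange on paper, in which the isopropoxy member's reaction runs forwards and the cyclopentyl member's backwards. As the medium changes, the cyclopentyl member's reaction energy shifts by +1.6 kcal/mol, the isopropoxy member's by +1.8 kcal/mol; with its sign, the difference is +5.2 kcal/mol before and +5.4 kcal/mol after the change, 0.2 kcal/mol apart. In this class, where 205 pairs of 147 reactions are counted, the median shift of a reaction energy is 1.5 kcal/mol in size, the median change of a difference 0.2 kcal/mol; eight in ten differences change by 0.5 kcal/mol or less; a lower member can be named in the gas phase in 151 pairs: in the conductor-like model of toluene the same member is lower in 143, the other in none, and the call is too close in 8; this pair was itself counted. Looking ahead to the next pair of this class, carry the difference in the gas phase over unchanged; eight times out of ten the difference in the conductor-like model of toluene lies within 0.5 kcal/mol of that; the lower member stays the lower in 143 of 151 pairs that can be ranked; one reaction energy alone shifts by 1.5 kcal/mol in the median, at least double the 0.2 kcal/mol of a difference; the accuracy of the continuum model is not what these counts test. Carried over unchanged, this pair's difference would be off by 0.2 kcal/mol, within the 0.5 kcal/mol allowed; in the gas phase as in the conductor-like model of toluene, the lower reaction energy belongs to the cyclopentyl member.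

How often such an estimate holds was counted on some computed cases of the class; for further cases it may hold less often.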